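`C/C=C\[NH:8][O:3][CH3:7]`

Two bonds carry this rearrangement: C7-O3 breaks and C7-N8 forms. In the reactant `C/C=C\[NH:8][O:3][CH3:7]` the methyl carbon C7 sits on oxygen O3, which is itself bonded to nitrogen N8; N8 also bears one hydrogen and the propenyl group. In the product `C/C=C\[N@@H+:8]([O-:3])[CH3:7]` the methyl group stands on N8, which is drawn with a positive formal charge and four substituents, while O3 keeps only its bond to N8 and is drawn with a negative formal charge. The whole reaction is `C/C=C\[NH:8][O:3][CH3:7]>>C/C=C\[N@@H+:8]([O-:3])[CH3:7]`. The methyl group thus passes from one atom to its direct neighbour, and the bond between N8 and O3 is drawn single on both sides. The propenyl group is drawn unchanged.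

A neutral molecule turns here into one with separated formal charges, in a single step. How high is the saddle point that a migrating methyl group has to cross? And what does a change of level do to that height, when the saddle point and both adjoining minima are optimised once only and every other level is a single point on those structures?

A convention for the energies is needed at this point: the level is B3LYP-D3(BJ)/def2-SVP in the gas phase and the energies are given in electronic energy, unless something else is named; a barrier is counted from the minimum at the reactant end of the path.

The shifts come before the absolute values, taken from the geometry's own level to each of the other two in turn. For the Minnesota level, in electronic energy in the gas phase, the change from B3LYP-D3(BJ)/def2-SVP to M06-2X/def2-TZVP//B3LYP-D3(BJ)/def2-SVP raises the barrier, counted from the minimum at the reactant end of the path, by 1.1 kcal/mol. For the range-separated level, in electronic energy in the gas phase, the change from B3LYP-D3(BJ)/def2-SVP to ωB97M-V/def2-TZVP//B3LYP-D3(BJ)/def2-SVP lowers the barrier, counted from the minimum at the reactant end of the path, by 1.1 kcal/mol.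

These statements concern this one saddle point and these three levels alone. The absolute heights come in the same order of levels: keeping the structures of the saddle point and of the minima on both sides as B3LYP-D3(BJ)/def2-SVP gave them, the barrier in electronic energy above the minimum at the reactant end of the path in the gas phase is 76.0 kcal/mol at B3LYP-D3(BJ)/def2-SVP, 77.1 kcal/mol at M06-2X/def2-TZVP and 74.9 kcal/mol at ωB97M-V/def2-TZVP.

The remaining question is where the charge-separated product lies relative to the reactant. At the geometry's own level the computed path has a reaction energy in electronic energy between the minima at the two ends of the path at B3LYP-D3(BJ)/def2-SVP in the gas phase that comes to 21.9 kcal/mol. The first single-point level yields a reaction energy in electronic energy between the minima at the two ends of the path at M06-2X/def2-TZVP//B3LYP-D3(BJ)/def2-SVP in the gas phase that comes to 17.5 kcal/mol. The second one returns a reaction energy in electronic energy between the minima at the two ends of the path at ωB97M-V/def2-TZVP//B3LYP-D3(BJ)/def2-SVP in the gas phase that comes to 17.2 kcal/mol.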